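`CC(C)(C)[C:2]([SiH:6](C)C)=[O:1]`

On the left, C2 of `CC(C)(C)[C:2]([SiH:6](C)C)=[O:1]` bears a tert-butyl group, a double bond to O1 and a single bond to Si6, and Si6 carries two methyl groups and one hydrogen; on the right stands `CC(C)(C)[C:2][O:1][SiH:6](C)C`.

As drawn, from left to right, this step is a 1,2-shift of silicon from carbon to oxygen in an acylsilane.

The molecule on the left is an acylsilane whose carbonyl carbon has silicon as a direct neighbour. The molecule on the right is a siloxycarbene: C2 is drawn with two neighbours, the tert-butyl group and O1, and with no hydrogen. O1, a terminal carbonyl atom in the reactant, is a bridge between C2 and Si6 in the product, and the chain reads tert-butyl group, C2, O1, Si6. On the product side the Si6-O1 bond is new, and the Si6-C2 bond is gone. C2-O1 drops to a single bond.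

All energies are electronic energies in the gas phase; by reaction energy is meant the difference between the reactant and the product, each at its lowest located minimum; the geometries come from B3LYP-D3(BJ)/def2-SVP and stay the same at both levels.

This step's reaction energy is 32.6 kcal/mol at B3LYP-D3(BJ)/def2-SVP and 26.1 kcal/mol at ωB97M-V/def2-TZVP: a shift of -6.5 kcal/mol.

Within the class, over 105 counted steps, shifts run from -6.9 kcal/mol to -6.3 kcal/mol in eight cases of ten, with a median of -6.6 kcal/mol; among those counted, this step lies inside that span.

With a further step of this class in hand, the reaction energy at ωB97M-V/def2-TZVP is estimated as the one at B3LYP-D3(BJ)/def2-SVP less 6.6 kcal/mol, with a margin of 0.3 kcal/mol, that span's farthest reach from its median; the margin tells how well the one level can stand in for the other in this class, not how accurate either is.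

On this step: 32.6 kcal/mol less 6.6 kcal/mol gives 26.0 kcal/mol, against 26.1 kcal/mol at ωB97M-V/def2-TZVP; the two values lie 0.1 kcal/mol apart, inside the margin; the rule aside, 6.5 kcal/mol separates the value at B3LYP-D3(BJ)/def2-SVP from the value at ωB97M-V/def2-TZVP.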